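`Cl/[CH:5]=[CH:3]/[CH:7]=[CH2:2].Fc1cccc(C[CH:8]=[O:6])c1`

What do we mean by "the barrier" of this step, when a single saddle point can be quoted as several different numbers?

Begin with the ring of six reacting atoms, C2, C7, C3, C5, O6 and C8, in the step `Cl/[CH:5]=[CH:3]/[CH:7]=[CH2:2].Fc1cccc(C[CH:8]=[O:6])c1>>Fc1cccc(C[C@@H:8]2[CH2:2][CH:7]=[CH:3][C@H:5](Cl)[O:6]2)c1`. The step drawn here, read from left to right, is a hetero-Diels-Alder reaction of a diene with a heterodienophile. Two bonds form in it, C2-C8 and C5-O6, and these close the ring of the product. C8-O6 drops to a single bond. In the four-carbon chain, C2-C7 and C3-C5 drop to single bonds, and C7-C3 rises to a double bond. The chlorine stays on C5, the fluorophenyl ring stays attached to C8 through its methylene link, and the transition state is endo.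

Three questions are open. How high does the saddle point stand above the starting molecules? How much does that height depend on the kind of energy we count it in? And where does the step end up?

We need one convention before any number: unless something else is named, barriers are counted from the separated molecules and given in electronic energy, in the gas phase, at ωB97M-V/def2-TZVP//B3LYP-D3(BJ)/def2-SVP. On that convention, the calculation gives a barrier that comes to 22.5 kcal/mol in electronic energy above the separated molecules at ωB97M-V/def2-TZVP//B3LYP-D3(BJ)/def2-SVP in the gas phase. This is our starting point, and each further kind of energy is a new way of counting the same saddle point.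

Zero-point energy comes in next, with a barrier that comes to 24.9 kcal/mol in electronic energy with zero-point energy above the separated molecules at ωB97M-V/def2-TZVP//B3LYP-D3(BJ)/def2-SVP in the gas phase. As a shift, at B3LYP-D3(BJ)/def2-SVP in the gas phase, electronic energy with zero-point energy in place of electronic energy raises the barrier, counted from the separated molecules, by 2.4 kcal/mol. Enthalpy is the next kind, with a barrier that comes to 23.7 kcal/mol in enthalpy above the separated molecules at ωB97M-V/def2-TZVP//B3LYP-D3(BJ)/def2-SVP in the gas phase. As a shift, at B3LYP-D3(BJ)/def2-SVP in the gas phase, enthalpy in place of electronic energy raises the barrier, counted from the separated molecules, by 1.2 kcal/mol. Free energy comes next, with a barrier that comes to 39.7 kcal/mol in free energy (harmonic, 1 atm) above the separated molecules at ωB97M-V/def2-TZVP//B3LYP-D3(BJ)/def2-SVP in the gas phase. As a shift, at B3LYP-D3(BJ)/def2-SVP in the gas phase, free energy (harmonic, 1 atm) in place of electronic energy raises the barrier, counted from the separated molecules, by 17.2 kcal/mol.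

The treatment of low modes after Grimme gives each vibration an entropy between that of a harmonic oscillator and that of a free rotor, closer to the rotor the softer the vibration, while zero-point energy and enthalpy stay harmonic. With that treatment the calculation arrives at a barrier that comes to 40.0 kcal/mol in free energy (low modes after Grimme, 1 atm) above the separated molecules at ωB97M-V/def2-TZVP//B3LYP-D3(BJ)/def2-SVP in the gas phase. As a shift, at B3LYP-D3(BJ)/def2-SVP in the gas phase, free energy (low modes after Grimme, 1 atm) in place of electronic energy raises the barrier, counted from the separated molecules, by 17.5 kcal/mol.

The standard state is the last thing on our list. For the harmonic treatment it brings a barrier that comes to 37.8 kcal/mol in free energy (harmonic, 1 M) above the separated molecules at ωB97M-V/def2-TZVP//B3LYP-D3(BJ)/def2-SVP in the gas phase. For the low modes after Grimme, the same change of standard state brings a barrier that comes to 38.1 kcal/mol in free energy (low modes after Grimme, 1 M) above the separated molecules at ωB97M-V/def2-TZVP//B3LYP-D3(BJ)/def2-SVP in the gas phase.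

That leaves the end of the path. The step has a reaction energy of -21.7 kcal/mol in electronic energy between the minima at the two ends of the path at B3LYP-D3(BJ)/def2-SVP in the gas phase. The path shows a reaction energy of -22.7 kcal/mol in electronic energy between the minima at the two ends of the path at ωB97M-V/def2-TZVP//B3LYP-D3(BJ)/def2-SVP in the gas phase.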